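`C[N+:9]([B-:1](F)(F)[CH2:4][C:3](c1cccc(C#N)c1)=[CH2:5])=[CH2:7]`

What does changing the group on C3 from 3-cyanophenyl to 2-furyl do to this reaction?

Begin with the ring of six atoms in which the bonds change, here in the 3-cyanophenyl member: `C[N+:9]([B-:1](F)(F)[CH2:4][C:3](c1cccc(C#N)c1)=[CH2:5])=[CH2:7]>>C[N:9]([B:1](F)F)[CH2:7][CH2:5][C:3](c1cccc(C#N)c1)=[CH2:4]`. Go round it from C5: a double bond to C3, then C4, B1 and N9, and a double bond from N9 to C7. C5-C7 forms, and that closes the ring. C4-B1 breaks in the same step. C3-C4 rises to a double bond, while C5-C3 and N9-C7 each drop to a single bond.

The 2-furyl member, `[CH2:5]=[C:3]([CH2:4][B-:1](F)(F)[N+:9](=[CH2:7])C)c1ccco1`, differs in the group on C3 and nowhere else. C3 keeps its three neighbours, and it stands next to both C4 and C5, the carbons at which the bonds break and form. What does the swap do to the barrier? And at the transition state, does it reach C5-C7, C4-B1, or both?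

Now the energies. What follows is electronic energy at ωB97M-V/def2-TZVP on geometries from B3LYP-D3(BJ)/def2-SVP in the gas phase, with each barrier counted from the reactant at its lowest located minimum, wherever nothing else is named. The members are compared by their boat transition states, and the chair ones are left out. For the barrier itself, from the 3-cyanophenyl member to the 2-furyl member the barrier in electronic energy above the reactant at its lowest located minimum at ωB97M-V/def2-TZVP//B3LYP-D3(BJ)/def2-SVP in the gas phase goes down by 2.6 kcal/mol, from 18.0 kcal/mol to 15.4 kcal/mol.

To look inside each transition state we need bond orders, and the bond orders are of Wiberg's kind, in the IAO basis, at B3LYP-D3(BJ)/def2-SVP. The optimised structures have lengths of 2.10 Å for C5-C7 and 1.86 Å for C4-B1 at the transition state of the 3-cyanophenyl member, and lengths of 2.09 Å for C5-C7 and 1.82 Å for C4-B1 at the transition state of the 2-furyl member.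

What of C5-C7, the new bond? The two members are about the same in the C5-C7 distance and the share of its change in bond order that C5-C7 has made, all at the transition state.

Now C4-B1, the bond that breaks. C4-B1 at the transition state of the 2-furyl member, 1.82 Å, is shorter than that bond at the transition state of the 3-cyanophenyl member, 1.86 Å. How far has it come in bond order? The share of its change in bond order that C4-B1 has made at the transition state of the 2-furyl member, 29%, is smaller than that at the transition state of the 3-cyanophenyl member, 35%.

Within the 2-furyl member, which of the two bonds has come further? At the transition state of the 2-furyl member, C5-C7 is further along than C4-B1.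

Where does the step end? The reaction energy in electronic energy between the reactant and the product, each at its lowest located minimum at ωB97M-V/def2-TZVP//B3LYP-D3(BJ)/def2-SVP in the gas phase for the 3-cyanophenyl member, -23.8 kcal/mol, and that for the 2-furyl member, -23.9 kcal/mol, are about the same.

Finally, set one more pair of barriers beside the pair you have seen: the barrier in electronic energy above the reactant at its lowest located minimum at B3LYP-D3(BJ)/def2-SVP in the gas phase for the 3-cyanophenyl member, 13.6 kcal/mol, is higher than that for the 2-furyl member, 10.6 kcal/mol.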